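On the left of `C[Si](C)(C)O[C:6]1=[CH:1][CH2:9][S:4][CH:2]=[CH:5]1>>C[Si](C)(C)O/[C:6]([CH:1]=[CH2:9])=[CH:5]/[CH:2]=[S:4]` stands a six-membered ring with one sulfur atom in it. That sulfur is S4. A trimethylsilyloxy group sits on C6, which is joined by a double bond to C1 and by a single bond to C5. Next to S4 stand the methylene carbon C9 and the vinylic carbon C2. C9 carries only its two hydrogens, and C1 links it to C6. On the right of the arrow the chain is open: C9 is a terminal methylene carbon double bonded to C1, and S4 is double bonded to C2 alone. The trimethylsilyloxy group stays on C6.

As drawn, from left to right, this step is a six-electron ring opening of a 2H-thiopyran, in which the bond from sulfur to the saturated ring carbon breaks, to an open-chain thiocarbonyl compound with a cis middle double bond.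

Reading the two structures, S4-C9 breaks. C9-C1, C6-C5 and S4-C2 rise to double bonds, and C1-C6 and C5-C2 drop to single bonds.

From the structures one would expect a single transition state and no intermediate, with the path running in one stage. The forecaster reasoned that the bond from sulfur to a saturated carbon was not a weak one. It expected the new carbon-sulfur double bond to be a poor pi bond. It thought the silyloxy group would soften the barrier slightly. The forecaster concluded that the opening would be uphill. It inferred that the transition state should resemble the product and lie late on the path.

Now to the calculation. Here the level is B3LYP-D3(BJ)/def2-SVP in the gas phase, energies are told in electronic energy and a barrier is measured from the minimum at the reactant end of the path, save where something else is named. By bond order is meant the Wiberg bond order in the IAO basis. The bond to watch along the way is S4-C9. How far apart are S4 and C9 on the way up? 23% into the stretch of the path in which the bonds change, the electronic energy at B3LYP-D3(BJ)/def2-SVP in the gas phase stands at 11.9 kcal/mol above the minimum at the reactant end of the path; S4-C9 is 2.16 Å long (bond order 0.79).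

Where does the transition state lie? 64% of the stretch of the path in which the bonds change lies before the transition state. Concerning its position, the blind forecast that the transition state would be late holds: judged by how far the bond change has come at the transition state, 73% (under 40% early, over 60% late), the transition state is late; the per cent of the stretch says where it lies on the way, which is another measure.

How high does the path climb? The calculation finds a 27.2 kcal/mol barrier at ωB97M-V/def2-TZVP//B3LYP-D3(BJ)/def2-SVP in the gas phase, in electronic energy, above the minimum at the reactant end of the path. The path's own barrier is an 18.9 kcal/mol barrier at B3LYP-D3(BJ)/def2-SVP in the gas phase, in electronic energy, above the minimum at the reactant end of the path. The blind forecast of 32.0 kcal/mol for the barrier in electronic energy above the minimum at the reactant end of the path at B3LYP-D3(BJ)/def2-SVP in the gas phase turned out 13.1 kcal/mol too high.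

Does the path pass through one stage or several? The blind forecast that the path would run in one stage holds: along the path the bonds change in one stage. For the bond that breaks, S4-C9 has made half of its change by 46% of the stretch of the path in which the bonds change.

How far apart are S4 and C9 near the close of the stretch? 99% into the stretch of the path in which the bonds change, the electronic energy at B3LYP-D3(BJ)/def2-SVP in the gas phase stands at 17.8 kcal/mol above the minimum at the reactant end of the path; S4-C9 is 2.90 Å long (bond order 0.12). The step as a whole comes with a reaction energy of 16.6 kcal/mol at B3LYP-D3(BJ)/def2-SVP in the gas phase, in electronic energy, between the minima at the two ends of the path.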